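I start with what sits on the reacting atoms. The diene is `CN(C)/[CH:3]=[CH:2]/[CH:7]=[CH2:1]`. C3 carries the dimethylamino group, and C1 is an unsubstituted methylene end. The alkene partner is `C/[CH:4]=[CH:6]/C#N`. C4 carries a methyl group, and C6 carries the cyano group.

Now the bonds. C1-C4 forms and C3-C6 forms. C7-C2 rises to a double bond. C1-C7 drops to a single bond, C2-C3 drops to a single bond, and C4-C6 drops to a single bond. The product is `C[C@H]1CC=C[C@@H](N(C)C)[C@@H]1C#N`, a cyclohexene with the amino and cyano groups on neighbouring ring carbons. The reacting atoms form a ring of six atoms at the transition state, and its shape is exo.

What would one say with no numbers at hand? The forecaster reasoned that the amino group pushes electron density into the diene. It reasoned that the cyano group pulls density out of the alkene. This pairing of ends was expected to go along with the polarization of both partners, so the climb should come out under that of an unsubstituted pair. The forecaster thought that the methyl group on C4 would add something back to the climb. For the reaction energy, the forecaster argued that two pi bonds are traded for two sigma bonds, so the product should lie well below the reactants.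

I need a convention before any energy: energies are given in electronic energy at ωB97M-V/def2-TZVP//B3LYP-D3(BJ)/def2-SVP in the gas phase, unless something else is named, and a barrier is counted from the separated molecules. For this saddle point I get a barrier in electronic energy above the separated molecules at ωB97M-V/def2-TZVP//B3LYP-D3(BJ)/def2-SVP in the gas phase that comes to 14.6 kcal/mol. On that height, the blind forecast of 16.0 kcal/mol for the barrier in electronic energy above the separated molecules at ωB97M-V/def2-TZVP//B3LYP-D3(BJ)/def2-SVP in the gas phase lies 1.4 kcal/mol over the calculated value and counts as a hit. The blind forecast of -37.0 kcal/mol for the reaction energy in electronic energy between the separate, relaxed molecules of the two sides at ωB97M-V/def2-TZVP//B3LYP-D3(BJ)/def2-SVP in the gas phase lies 0.8 kcal/mol over the calculated value and counts as a hit.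

The same saddle point carries other numbers, so I walk through the kinds of energy. With the vibrations' ground level included, going from electronic energy to electronic energy with zero-point energy at B3LYP-D3(BJ)/def2-SVP in the gas phase raises the barrier, counted from the separated molecules, by 2.1 kcal/mol. Next, going from electronic energy to enthalpy at B3LYP-D3(BJ)/def2-SVP in the gas phase raises the barrier, counted from the separated molecules, by 1.2 kcal/mol. The free energy comes next, and the calculation returns a barrier in free energy (harmonic, 1 atm) above the separated molecules at ωB97M-V/def2-TZVP//B3LYP-D3(BJ)/def2-SVP in the gas phase that comes to 29.7 kcal/mol.

Then the soft vibrations. In the treatment after Grimme, each vibration's entropy lies between that of a harmonic oscillator and that of a free rotor, closer to the rotor the softer the vibration, while zero-point energy and enthalpy stay harmonic. That treatment yields a barrier in free energy (low modes after Grimme, 1 atm) above the separated molecules at ωB97M-V/def2-TZVP//B3LYP-D3(BJ)/def2-SVP in the gas phase that comes to 30.5 kcal/mol. I finish with the standard state, where the computed result is a barrier in free energy (low modes after Grimme, 1 M) above the separated molecules at ωB97M-V/def2-TZVP//B3LYP-D3(BJ)/def2-SVP in the gas phase that comes to 28.6 kcal/mol.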